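Put `[CH2:3]=[CH:2]/[CH:8]=[CH:6]/C` and `C/[CH:4]=[CH:9]/C=O` in front of you: of the four ways they can join, which shows the lowest barrier, and can the calculation even tell you?

Start with what you can read off the structures. The diene carries a methyl group on C6, and its other end, C3, is a methylene carbon. The aldehyde has a methyl group on C4 and the formyl group on C9. What has to happen? The two ends of the diene must bond to C4 and C9, and a six-membered ring closes.

You can pair those ends in two ways. In the ortho pairing, shown in `C/[CH:6]=[CH:8]/[CH:2]=[CH2:3].C/[CH:4]=[CH:9]/C=O>>C[C@@H:6]1[CH:8]=[CH:2][CH2:3][C@H:4](C)[C@H:9]1C=O`, C3-C4 forms and C6-C9 forms. In the meta pairing, shown in `C/[CH:6]=[CH:8]/[CH:2]=[CH2:3].C/[CH:4]=[CH:9]/C=O>>C[C@@H:6]1[CH:8]=[CH:2][CH2:3][C@H:9](C=O)[C@H:4]1C`, C3-C9 forms and C6-C4 forms. Either way, C2-C8 rises to a double bond, while C3-C2, C8-C6 and C4-C9 each drop to a single bond.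

Each pairing then goes by two names, endo and exo. That gives you four paths: exo ortho to `C[C@@H]1C=CC[C@H](C)[C@H]1C=O`, endo meta to `C[C@H]1[C@H](C)C=CC[C@@H]1C=O`, endo ortho to `C[C@@H]1C=CC[C@@H](C)[C@@H]1C=O` and exo meta to `C[C@H]1[C@@H](C)C=CC[C@@H]1C=O`. Two questions are open. Do the barriers of these paths separate? And how do the two new bonds share the work at each transition state?

Two conventions before we go on. First, the charges are IAO charges and the bond orders are of Wiberg's kind, in the IAO basis, at B3LYP-D3(BJ)/def2-SVP. Second, the level is ωB97M-V/def2-TZVP//B3LYP-D3(BJ)/def2-SVP in the gas phase and the energies are given in electronic energy, unless something else is named; a barrier is counted from the separated molecules.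

Now walk up each path, where the reacting atoms form a ring of six atoms. How far have the new bonds come? The two forming bonds have made 36% of their change in bond order on average at the transition state of the exo ortho path. The climb comes out as a barrier of 19.2 kcal/mol in electronic energy above the separated molecules at ωB97M-V/def2-TZVP//B3LYP-D3(BJ)/def2-SVP in the gas phase on the exo ortho path.

Take the next path. The two forming bonds have made 36% of their change in bond order on average at the transition state of the endo meta path. The calculation has a barrier of 20.2 kcal/mol in electronic energy above the separated molecules at ωB97M-V/def2-TZVP//B3LYP-D3(BJ)/def2-SVP in the gas phase on the endo meta path.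

What about the third? The two forming bonds have made 36% of their change in bond order on average at the transition state of the endo ortho path. This path shows a barrier of 18.6 kcal/mol in electronic energy above the separated molecules at ωB97M-V/def2-TZVP//B3LYP-D3(BJ)/def2-SVP in the gas phase on the endo ortho path.

And the fourth? The two forming bonds have made 37% of their change in bond order on average at the transition state of the exo meta path. Here you find a barrier of 19.6 kcal/mol in electronic energy above the separated molecules at ωB97M-V/def2-TZVP//B3LYP-D3(BJ)/def2-SVP in the gas phase on the exo meta path.

So do the barriers separate? Begin with the two ortho paths: the barrier in electronic energy above the separated molecules at ωB97M-V/def2-TZVP//B3LYP-D3(BJ)/def2-SVP in the gas phase of the exo ortho path and that of the endo ortho path lie 0.6 kcal/mol apart, which counts as about the same, and the endo ortho path and the exo ortho path lie too close to name a winner. Between the endo paths, the barrier in electronic energy above the separated molecules at ωB97M-V/def2-TZVP//B3LYP-D3(BJ)/def2-SVP in the gas phase on the endo ortho path, 18.6 kcal/mol, is lower than that on the endo meta path, 20.2 kcal/mol. Between the exo paths, the barrier in electronic energy above the separated molecules at ωB97M-V/def2-TZVP//B3LYP-D3(BJ)/def2-SVP in the gas phase on the exo ortho path, 19.2 kcal/mol, and that on the exo meta path, 19.6 kcal/mol, are about the same. Across all four, the calculation has a range of 1.6 kcal/mol between the lowest and the highest value of the barrier in electronic energy above the separated molecules at ωB97M-V/def2-TZVP//B3LYP-D3(BJ)/def2-SVP in the gas phase in the series.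

What lies beyond the saddle points? The exo ortho product comes with a reaction energy on the exo ortho path of -40.7 kcal/mol in electronic energy between the separate, relaxed molecules of the two sides at ωB97M-V/def2-TZVP//B3LYP-D3(BJ)/def2-SVP in the gas phase. For the endo meta product, the calculation has a reaction energy on the endo meta path of -39.5 kcal/mol in electronic energy between the separate, relaxed molecules of the two sides at ωB97M-V/def2-TZVP//B3LYP-D3(BJ)/def2-SVP in the gas phase. The endo ortho product comes with a reaction energy on the endo ortho path of -39.2 kcal/mol in electronic energy between the separate, relaxed molecules of the two sides at ωB97M-V/def2-TZVP//B3LYP-D3(BJ)/def2-SVP in the gas phase. The exo meta product comes with a reaction energy on the exo meta path of -39.8 kcal/mol in electronic energy between the separate, relaxed molecules of the two sides at ωB97M-V/def2-TZVP//B3LYP-D3(BJ)/def2-SVP in the gas phase.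

Now look at the transition states themselves. Where do they stand along the paths? The transition state is early in all four paths. How evenly do the two new bonds form? In rising order of the synchronicity at the transition state: the endo ortho path, 0.63, and the exo ortho path, 0.66, about the same; the endo meta path, 0.78, and the exo meta path, 0.80, about the same.

Which bond has come further? For the ortho pairing, at the transition state of the exo ortho path, C6-C9 is less advanced than C3-C4, and at the transition state of the endo ortho path, C6-C9 is less advanced than C3-C4. For the meta pairing, at the transition state of the endo meta path, C6-C4 is further along than C3-C9.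

Last, what charge do the two aldehyde carbons carry? Remember that C9 bears the formyl group and C4 bears the methyl group. The optimised structure has C9 with a charge of -0.21 e at the transition state of the endo ortho path, next to C4 with a charge of -0.08 e. Turning to the endo meta path, you see C9 with a charge of -0.19 e at the transition state of the endo meta path, next to C4 with a charge of -0.09 e.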